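`CC(C)/[CH:7]=[S+:4]/[O-:5].C[C:3](c1ccoc1)=[CH2:8]`

Five atoms make up the ring in which the bonds change: C7, S4 and O5 from one reactant, C3 and C8 from the other. The reaction as drawn: `CC(C)/[CH:7]=[S+:4]/[O-:5].C[C:3](c1ccoc1)=[CH2:8]>>CC(C)[C@@H:7]1[S:4][O:5][CH2:8][C@@:3]1(C)c1ccoc1`. As drawn, from left to right, this step is a 1,3-dipolar cycloaddition of a sulfine (a thiocarbonyl oxide) to an alkene.

Reading the left side: in `CC(C)/[CH:7]=[S+:4]/[O-:5]`, C7 carries an isopropyl group and one hydrogen and is double-bonded to S4, which bears the formal plus charge; O5 is bonded to S4 and bears the formal minus charge. In `C[C:3](c1ccoc1)=[CH2:8]`, C3 carries a methyl group and a furan ring and is double-bonded to C8, a methylene end. Reading the right side: `CC(C)[C@@H:7]1[S:4][O:5][CH2:8][C@@:3]1(C)c1ccoc1` has C7 joined to C3 and O5 joined to C8, which closes the ring, with S4 between C7 and O5. The formal charges on S4 and O5 are gone in the drawn product.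

Two bonds form, C7-C3 and O5-C8. C7-S4 drops to a single bond. C3-C8 drops to a single bond. The methyl group and the furan ring stay on C3 throughout, and the isopropyl group stays on C7. C7 and C3 are both stereocentres in the drawn product. The transition state here is the endo one, with the methyl group as the reference group.

Conventions, for my own later use: energies are given in electronic energy at B3LYP-D3(BJ)/def2-SVP in the gas phase, unless something else is named, and a barrier is counted from the complex of the two partners. Also, by bond order is meant the Wiberg bond order in the IAO basis, by charge the IAO charge.

Now the path, from the reactant end to the product end. The path has a single stage. Look at C7-C3 and O5-C8 near the opening of the stretch. 2% into the stretch of the path in which the bonds change, the electronic energy at B3LYP-D3(BJ)/def2-SVP in the gas phase stands at 8.1 kcal/mol above the complex of the two partners; C7-C3 is 2.78 Å long (bond order 0.04), O5-C8 is 2.52 Å long (0.07).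

On to the top of the climb: where does the transition state lie? The transition state lies at 49% of the stretch of the path in which the bonds change. How high does it stand? The calculation finds a 19.5 kcal/mol barrier in electronic energy above the complex of the two partners at B3LYP-D3(BJ)/def2-SVP in the gas phase. Beside that stands a 27.7 kcal/mol barrier in electronic energy above the complex of the two partners at ωB97M-V/def2-TZVP//B3LYP-D3(BJ)/def2-SVP in the gas phase. How far have C7-C3 and O5-C8 come at that saddle point? The two forming bonds have made 39% of their change in bond order at the transition state, on average: by that measure (under 40% early, over 60% late) it is early; where it lies on the way, in per cent of the stretch, is another measure.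

Back to C7, C3, O5 and C8 for one more point. 50% into the stretch of the path in which the bonds change, the electronic energy at B3LYP-D3(BJ)/def2-SVP in the gas phase stands at 19.5 kcal/mol above the complex of the two partners; C7-C3 is 2.31 Å long (bond order 0.35), O5-C8 is 1.97 Å long (0.45). At 50% of that stretch the path is not yet at its end: the energy there lies 44.6 kcal/mol above the minimum at the product end of the path. The whole step has a reaction energy in electronic energy between the minima at the two ends of the path at B3LYP-D3(BJ)/def2-SVP in the gas phase that comes to -25.1 kcal/mol. Oxidised sulfur needs a larger basis than def2-SVP. On the same geometries the more reliable ωB97M-V/def2-TZVP gives this step a reaction energy of -21.9 kcal/mol.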